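A chlorine atom sits on the reacting carbon of the one molecule, and a methyl ester group and a hydroxymethyl group sit on the inner alkene carbon of the other, as drawn in `Cl[C:1]#[N+:5][O-:4].COC(=O)[C:9](CO)=[CH2:8]>>COC(=O)[C@@:9]1(CO)[C:1](Cl)=[N:5][O:4][CH2:8]1`. As drawn, from left to right, this step is a 1,3-dipolar cycloaddition of a nitrile oxide to an alkene. The nitrile oxide `[O-:4][N+:5]#[C:1]Cl` is a chain of four heavy atoms: chlorine on C1, C1 triply bonded to N5, and N5 singly bonded to O4. As drawn, N5 carries a formal positive charge and O4 a formal negative charge. The alkene `[CH2:8]=[C:9](CO)C(=O)OC` has its double bond between C9 and C8. C8 is a methylene end, with two hydrogens and no other group. C9 bears the carbonyl carbon of the ester group and the carbon of the hydroxymethyl group, and no hydrogen sits on it. Two bonds form: C1-C9 joins the carbon of the nitrile oxide to the substituted alkene carbon, and O4-C8 joins the oxygen of the nitrile oxide to the methylene end. C9-C8 drops to a single bond. C1-N5, drawn as a triple bond in the reactant, is drawn as a double bond in the product. The chlorine, the ester group and the hydroxymethyl group stay on their carbons as drawn. New in the product is a five-membered ring of C1, N5, O4, C8 and C9, drawn with no formal charge. In it, C1 bears the chlorine, and C9 is a stereocentre carrying the ester group, the hydroxymethyl group and two ring carbons. Gas phase, electronic energies, barriers from the complex of the two partners; the geometries come from B3LYP-D3(BJ)/def2-SVP. The two molecules first bind to a complex that lies 8.2 kcal/mol below them at B3LYP-D3(BJ)/def2-SVP; from the separated molecules the saddle point stands at 1.4 kcal/mol: the barriers here count from the complex, where the climb starts. Keep basis-set superposition in mind: with a double-zeta basis, partners that sit close use each other's basis functions, so the complex and the saddle point both come out a few kcal/mol too low relative to the separated molecules. +3.1 kcal/mol: by so much this step's barrier moves from B3LYP-D3(BJ)/def2-SVP, 9.6 kcal/mol, to ωB97M-V/def2-TZVP, 12.7 kcal/mol. Over 1,474 steps of the class, computed alike, that change has a median of +2.7 kcal/mol; its middle eight tenths run from +1.7 kcal/mol to +3.5 kcal/mol: this step lies inside that span. A next step of this class computed alike: its barrier at B3LYP-D3(BJ)/def2-SVP plus the class's median, give or take 1.0 kcal/mol, is what to expect at ωB97M-V/def2-TZVP: it held in eight of ten or more of these steps. On this step itself 9.6 kcal/mol with the median added gives 12.3 kcal/mol, 0.4 kcal/mol from the 12.7 kcal/mol at ωB97M-V/def2-TZVP: within that allowance; without the median added the miss is 3.1 kcal/mol; this step is one of the 1,474 steps counted.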